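What lay before the forecaster was the pair of drawn structures, the list of bonds that change, and the method to be used. It had no energy, no length and no geometry of the saddle point. The reaction is `C[C:1](=[CH2:4])[C:5]1(N)C[CH2:3]1.[H][H]>>C[C:1]([CH3:4])=[C:5](N)C[CH3:3]`, and partner A is `[H][H]`, which bears Ha and Hb, and partner B is `[CH2:4]=[C:1](C)[C:5]1(N)C[CH2:3]1`, which bears C1, C3, C4 and C5.

What do the drawings alone require? The bond C3-Hb forms and the bond C4-Ha forms. Ha-Hb breaks, and C3-C5 breaks, which opens the three-membered ring of partner B. In the drawings C4-C1 drops to a single bond and C5-C1 rises to a double bond. The amino group stands on C5 and a methyl group on C1. The reacting atoms are C1, C3, C4, C5, Ha and Hb.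

How high did the forecaster think the climb would be? The forecaster reasoned that splitting the small molecule is costly, since its bond is strong and should have to stretch before the new bonds to carbon have developed. It reasoned that the weak ring bond would ease the cost. The forecaster thought the amino group would stabilise the developing double bond. It also expected the cyclic arrangement to carry a price of its own. The barrier should then be high, yet it was expected to stay under that of the same addition to a diene without a small ring.

What geometry did it picture? The forecaster expected a stretched Ha-Hb and a C4-Ha contact that would still be long. The forecaster judged that the heat released and the demanding reorganisation of bonds would offset each other, so that the saddle point should be central.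

Now to the optimised saddle point, where the reacting atoms form a ring of six atoms. It carries a single imaginary frequency of 839i cm-1, and the path runs in one stage.

How long is the contact at the methylene end? The optimised structure has a C4-Ha distance of 1.89 Å at the transition state, against a C4-Ha distance of 1.11 Å at the product end of the path. On this contact, the blind forecast of 1.50 Å for C4-Ha at the transition state is 0.39 Å shorter than the calculated value.

What has happened to partner A by then? Its two atoms begin with an Ha-Hb distance of 0.76 Å at the reactant end of the path and reach an Ha-Hb distance of 0.93 Å at the transition state. The forecast of 1.02 Å for Ha-Hb is 0.09 Å longer than the calculated value and counts as a hit.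

The other two bonds complete the geometry. The saddle point shows a C3-Hb distance of 1.61 Å and a C3-C5 distance of 2.16 Å, the ring bond having started from a C3-C5 distance of 1.52 Å at the reactant end of the path.

How far has each bond come? A word on terms: by bond order is meant the Wiberg bond order in the IAO basis, by charge the IAO charge, at B3LYP-D3(BJ)/def2-SVP. For the ring bond, C3-C5 has covered 69% of the way to its product bond order at the transition state, while Ha-Hb has covered 38% of the way to its product bond order. On the forming side, C3-Hb has covered 37% of the way to its product bond order and C4-Ha has covered 24% of the way to its product bond order. In sequence, along the path C3-C5 changes before C4-Ha, and along the path C3-Hb lags behind C3-C5. Over the whole set, on average the four forming and breaking bonds stand at 42% of their change in bond order at the transition state. As to where the saddle point lies, the blind forecast that the transition state would be central holds: the saddle point is central.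

What does it cost to get there? The convention comes next: barriers are counted from the separated molecules; unless something else is named they are given in electronic energy, in the gas phase, at M06-2X/def2-TZVP//B3LYP-D3(BJ)/def2-SVP. Splitting the climb between the two molecules, the electronic distortion energy of partner A at B3LYP-D3(BJ)/def2-SVP in the gas phase, 8.1 kcal/mol, is smaller than that of partner B, 50.0 kcal/mol. Set against this stands an electronic interaction energy of -13.2 kcal/mol between the two distorted partners at the transition state at B3LYP-D3(BJ)/def2-SVP in the gas phase.

Which barrier results at each method? The geometry's own method yields a barrier of 44.8 kcal/mol in electronic energy above the separated molecules at B3LYP-D3(BJ)/def2-SVP in the gas phase. A single-point energy on the same geometries gives a barrier of 56.2 kcal/mol in electronic energy above the separated molecules at ωB97M-V/def2-TZVP//B3LYP-D3(BJ)/def2-SVP in the gas phase. The remaining method arrives at a barrier of 58.0 kcal/mol in electronic energy above the separated molecules at M06-2X/def2-TZVP//B3LYP-D3(BJ)/def2-SVP in the gas phase. For the height, the blind forecast of 39.0 kcal/mol for the barrier in electronic energy above the separated molecules at M06-2X/def2-TZVP//B3LYP-D3(BJ)/def2-SVP in the gas phase lies 19.0 kcal/mol under the calculated value.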